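The forecaster saw the structures of the two molecules, the bonds that change and the question asked, and it saw no energy, no length and no charge from the calculation. The reaction as drawn is `N#CC[N:6]=[N+:7]=[N-:1].C[C:3](C1CCC1)=[CH2:5]>>C[C@@:3]1(C2CCC2)[N:6](CC#N)[N:7]=[N:1][CH2:5]1`. The step drawn here, read from left to right, is a 1,3-dipolar cycloaddition of an azide to an alkene. Partner A is `N#CC[N:6]=[N+:7]=[N-:1]`, which bears N1, N6 and N7, and partner B is `[CH2:5]=[C:3](C)C1CCC1`, which bears C3 and C5. In partner A a chain of three nitrogens hangs on a methylene group that also carries the cyano group. N6 is the nitrogen bound to that methylene group, N7 bears the formal positive charge and N1 bears the formal negative charge. In partner B, C3 carries a methyl group and a cyclobutyl group, and C5 is a methylene end joined to C3 by the double bond. Two bonds form, N6-C3 and N1-C5, and the product as drawn holds a ring of five atoms: C3, N6, N7, N1 and C5. In that ring N6-N7 drops to a single bond and C3-C5 drops to a single bond, while N6 keeps its cyanomethyl arm and C3 keeps both of its groups.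

The forecaster judged partner B to be electron-rich and unactivated. It expected the filled pi orbital of partner B to interact with the empty orbital of partner A. The cyano group was thought to make partner A a somewhat better acceptor, and this should help a little. The methyl and cyclobutyl groups on C3 were thought to push electron density into the alkene, but they should also stand in the way of N6 and its cyanomethyl arm. The forecaster assumed a large entropy cost for uniting the two partners. The forecaster concluded that the step should remain sluggish. The two forming bonds were expected to differ. The forecaster reasoned that C5 should carry the larger coefficient in the donor orbital and should be open to approach. The forecaster thought N1 the most acceptor-like end of the azide, so N1-C5 should be the shorter bond. N6-C3 was thought to stay long, since the forming quaternary carbon and a weaker frontier match should both stretch it. The forecaster pictured one bond substantially developed and the other just beginning, with the ring only partly formed. The forecaster concluded that the transition state should stand at a central position on the path.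

The geometry comes next. Along the path the bonds change in one stage. The optimised transition state has an N6-C3 distance of 2.26 Å at the transition state. The forecast of 2.38 Å for N6-C3 was 0.12 Å too long, which counts as a hit. The second new bond stands at an N1-C5 distance of 2.10 Å. The forecast of 2.08 Å for N1-C5 was 0.02 Å too short, which counts as a hit. The path ends with an N6-C3 distance of 1.48 Å at the product end of the path and an N1-C5 distance of 1.48 Å.

Bond orders then describe the same structure. Bond orders are Wiberg bond orders in the IAO basis and charges are IAO charges, at B3LYP-D3(BJ)/def2-SVP. The new bonds show N6-C3 with a bond order of 0.25 at the transition state and N1-C5 with a bond order of 0.39. Among the bonds of the two molecules, the calculation has N6-N7 with a bond order of 1.40, C3-C5 with a bond order of 1.52 and N7-N1 with a bond order of 2.08. How far have the new bonds come? N6-C3 has made 27% of its change in bond order, and N1-C5 has made 38% of its change in bond order. On average the two forming bonds stand at 33% of their change in bond order. The blind forecast that the transition state would be central does not hold: this is an early transition state.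

The energies remain. The level is ωB97M-V/def2-TZVP//B3LYP-D3(BJ)/def2-SVP in the gas phase, the energies are given in free energy (harmonic, 1 atm) and a barrier is counted from the complex of the two partners, unless something else is named. The step has a reaction energy that comes to -21.3 kcal/mol between the minima at the two ends of the path, in free energy (harmonic, 1 atm) at ωB97M-V/def2-TZVP//B3LYP-D3(BJ)/def2-SVP in the gas phase. The frontier levels of the azide are the HOMO of partner A at -7.9 eV at B3LYP-D3(BJ)/def2-SVP and the LUMO of partner A at -1.6 eV at B3LYP-D3(BJ)/def2-SVP. Those of the alkene are the HOMO of partner B at -6.6 eV at B3LYP-D3(BJ)/def2-SVP and the LUMO of partner B at 0.5 eV at B3LYP-D3(BJ)/def2-SVP. Between the two molecules, the gap from the HOMO of partner B to the LUMO of partner A at B3LYP-D3(BJ)/def2-SVP, 5.1 eV, is smaller than the gap from the HOMO of partner A to the LUMO of partner B at B3LYP-D3(BJ)/def2-SVP, 8.4 eV. The climb to the saddle point can be split into the cost of deforming each partner and the interaction between them. The 21.7 kcal/mol of electronic energy to distort partner A, the 8.0 kcal/mol of electronic energy to distort partner B and the electronic interaction energy of -19.1 kcal/mol between them add up to the barrier of 10.6 kcal/mol in electronic energy above the separated molecules at B3LYP-D3(BJ)/def2-SVP in the gas phase. Of the two deformations, the electronic distortion energy of partner B at B3LYP-D3(BJ)/def2-SVP in the gas phase, 8.0 kcal/mol, is smaller than that of partner A, 21.7 kcal/mol. The path itself has a 25.5 kcal/mol barrier above the complex of the two partners, in free energy (harmonic, 1 atm) at ωB97M-V/def2-TZVP//B3LYP-D3(BJ)/def2-SVP in the gas phase. The blind forecast of 29.0 kcal/mol for the barrier in free energy (harmonic, 1 atm) above the complex of the two partners at ωB97M-V/def2-TZVP//B3LYP-D3(BJ)/def2-SVP in the gas phase was 3.5 kcal/mol too high.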